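`C[O:8][CH2:3][N:1]=[C:4](N)N`

The bond to be made is C4-O8 and the bond to be broken is C3-O8, in the rearrangement `C[O:8][CH2:3][N:1]=[C:4](N)N>>C[O:8][C:4](N)(N)[N:1]=[CH2:3]`. What is called its class here: steps of two public data sets, computed anew, whose bonds form, break and change in order between the same elements and in the same pattern as this one's. The reactant is a neutral, open-chain guanidine. Its central carbon, C4, carries two amino groups and a double bond to N1. N1 bears no hydrogen, and its second neighbour is C3, a methylene carbon with two hydrogens. C3 is also bonded to O8, the oxygen of a methoxy group, and the chain of heavy atoms runs from the methyl carbon through O8, C3 and N1 to C4. The four reacting atoms are O8, C3, N1 and C4. The methoxy group is carried from C3 to C4 as a unit: O8 keeps its methyl group and exchanges one carbon neighbour for another. Along the same chain, C4-N1 drops to a single bond and C3-N1 rises to a double bond. At the saddle point the reacting atoms form a ring of four atoms, with O8 and N1 each lying between C3 and C4. The product is an isomer of the reactant and an imine: C4 now bears four single bonds, to O8, N1 and the two amino nitrogens, and C3 is a terminal methylene group doubly bonded to N1. The two amino groups and the two hydrogens on C3 stand at the same atoms on both sides of the arrow. Gas phase, electronic energies, barriers from the minimum at the reactant end of the path; the geometries come from B3LYP-D3(BJ)/def2-SVP. This step's barrier reads 64.2 kcal/mol at M06-2X/def2-TZVP and 60.1 kcal/mol at ωB97M-V/def2-TZVP, a move by -4.1 kcal/mol. The 72 steps of its class computed alike show -3.7 kcal/mol in the median for that change, eight of ten between -4.5 kcal/mol and -2.5 kcal/mol: this step lies inside that span. What to allow for on a next step of this class computed alike: 1.2 kcal/mol around the barrier at M06-2X/def2-TZVP with the class's median added, as in eight of ten or more of these steps. For this step the sum is 60.5 kcal/mol and the barrier at ωB97M-V/def2-TZVP 60.1 kcal/mol: 0.4 kcal/mol apart, within the allowance; taken as it is, the barrier at M06-2X/def2-TZVP misses that at ωB97M-V/def2-TZVP by 4.1 kcal/mol; this step is one of the 72 steps counted.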